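The molecule drawn as `CC(C)[C@@]1(C(F)(F)F)CC(=O)O1` has a four-membered ring. In the labelled form `CC(C)[C@@:5]1(C(F)(F)F)[CH2:9][C:2](=O)[O:1]1` the ring atoms are C5, C9, C2 and O1. C5 is a quaternary carbon: besides its ring bonds to C9 and O1 it carries an isopropyl group and a trifluoromethyl group. C9 is a methylene group lying between C5 and C2. C2 is the carbonyl carbon of the ester group, and O1 links it back to C5.

Two bonds of the ring must break on either path, and the paths cut it along opposite pairs of bonds. The loss of a ketene runs `CC(C)[C@@:5]1(C(F)(F)F)[CH2:9][C:2](=O)[O:1]1>>CC(C)[C:5](C(F)(F)F)=[O:1].O=[C:2]=[CH2:9]`. There C9-C5 and O1-C2 break, while C9-C2 rises to a double bond and C5-O1 rises to a double bond. The loss of carbon dioxide runs `CC(C)[C@:5]1(C(F)(F)F)[CH2:9][C:2](=O)[O:1]1>>CC(C)[C:5](C(F)(F)F)=[CH2:9].O=[C:2]=[O:1]`. There C9-C2 and C5-O1 break, while C9-C5 rises to a double bond and O1-C2 rises to a double bond. The reactants drawn for the two paths are mirror images, but either enantiomer can take either path.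

The forecaster reasoned that the carbon dioxide path would have a departing carboxylate and a very stable product in its favour. It thought that positive charge on C5 would be helped by the isopropyl group and opposed by the trifluoromethyl group. The ketene path should lack that leaving ability, and it should end in a high-energy fragment. The forecaster expected that nothing on C5 or C9 would speed this direction. The forecaster judged that the carbon dioxide path would have the lower barrier, and that the trifluoromethyl group would narrow the usual margin.

Unless something else is named, an energy here is an electronic energy at ωB97M-V/def2-TZVP on geometries from B3LYP-D3(BJ)/def2-SVP in the gas phase, and a barrier is counted from the reactant at its lowest located minimum. The blind forecast that the loss of carbon dioxide path would have the lower barrier holds: the barrier in electronic energy above the reactant at its lowest located minimum at ωB97M-V/def2-TZVP//B3LYP-D3(BJ)/def2-SVP in the gas phase on the loss of a ketene path, 58.5 kcal/mol, is higher than that on the loss of carbon dioxide path, 44.4 kcal/mol. On the size of the gap, the blind forecast of 8.0 kcal/mol for the gap by which the loss of carbon dioxide path would lie below the other, both barriers taken in electronic energy above the reactant at its lowest located minimum at ωB97M-V/def2-TZVP//B3LYP-D3(BJ)/def2-SVP in the gas phase, came out 6.1 kcal/mol too small.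

Each pair of breaking bonds can now be followed to its saddle point. Bond orders are Wiberg bond orders in the IAO basis, at B3LYP-D3(BJ)/def2-SVP. On the ketene side the optimised structure has lengths of 2.11 Å for C9-C5 and 1.97 Å for O1-C2 at the transition state of the loss of a ketene path. The two breaking bonds have made 65% of their change in bond order on average, and the same structure shows a synchronicity of 0.92 at the transition state of the loss of a ketene path.

The carbon dioxide path reaches a saddle point with lengths of 1.80 Å for C9-C2 and 2.14 Å for C5-O1 at the transition state of the loss of carbon dioxide path. Here at the transition state of the loss of carbon dioxide path, C5-O1 is further along than C9-C2. The two breaking bonds have made 61% of their change in bond order on average at the transition state of the loss of carbon dioxide path, and this structure shows a synchronicity of 0.72 at the transition state of the loss of carbon dioxide path.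

Between the two paths, the barrier in electronic energy above the reactant at its lowest located minimum at ωB97M-V/def2-TZVP//B3LYP-D3(BJ)/def2-SVP in the gas phase of the loss of carbon dioxide path lies 14.1 kcal/mol below that of the loss of a ketene path. With that gap, the loss of carbon dioxide path is favoured over the loss of a ketene path, of the paths computed.

What distinguishes the two transition states is a separate question. As for how evenly each pair of bonds changes, the synchronicity at the transition state of the loss of a ketene path, 0.92, is larger than that at the transition state of the loss of carbon dioxide path, 0.72. On overall progress, the mean share of their change in bond order that the two breaking bonds have made at the transition state of the loss of a ketene path, 65%, and that at the transition state of the loss of carbon dioxide path, 61%, are about the same. Along the reaction coordinate, the transition state is late in both paths.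

The two product sides can be set side by side as well: the reaction energy in electronic energy between the separate, relaxed molecules of the two sides at ωB97M-V/def2-TZVP//B3LYP-D3(BJ)/def2-SVP in the gas phase on the loss of carbon dioxide path, -8.1 kcal/mol, is lower than that on the loss of a ketene path, 33.0 kcal/mol. Beside these stands the pair of barriers from the geometry calculations: the barrier in electronic energy above the reactant at its lowest located minimum at B3LYP-D3(BJ)/def2-SVP in the gas phase on the loss of carbon dioxide path, 39.1 kcal/mol, is lower than that on the loss of a ketene path, 55.0 kcal/mol.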